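Bonds to settle in `O=[C:9]1[CH2:5][CH:8]=[CH:4][C@@H:1](c2ccncc2)[O:7]1>>O=[C:9]=[O:7].c1cc(/[CH:1]=[CH:4]\[CH:8]=[CH2:5])ccn1`: C5-C9 and C1-O7 break, C5-C8, C4-C1 and O7-C9 each rise to a double bond, and C8-C4 drops to a single bond. No bond forms between atoms that start out unbonded.

Walking round the reactant `O=[C:9]1[CH2:5][CH:8]=[CH:4][C@@H:1](c2ccncc2)[O:7]1`: C9 is the carbonyl carbon, joined to its exocyclic oxygen, to ring oxygen O7 and to methylene carbon C5. C5 is joined to C8, C8 has a double bond to C4, C4 is joined to C1, and C1 closes back to O7. So this is a six-membered cyclic ester with one ring double bond. C1 is the stereocentre, carrying a hydrogen and the pyridyl group, attached through the carbon opposite that group's nitrogen.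

Both bonds that break hang on the atoms flanking the ring double bond: C5 stands on C8, and C1 stands on C4. Every bond of the ring is on the list of changes, so the whole ring takes part.

What leaves is C9 with both its oxygens. That unit is `O=[C:9]=[O:7]`, carbon dioxide, with O7 now doubly bonded to C9.

What stays is the carbon chain `[CH2:5]=[CH:8]/[CH:4]=[CH:1]\c1ccncc1`. It runs from C1, still holding the pyridyl group, through C4 and C8 to the terminal methylene C5. The double bond at C4-C1 is drawn cis, with the pyridyl group and C8 on the same side, and C1 stops being a stereocentre. No hydrogen moves: C5 keeps both of its own, and C1, C4 and C8 keep one each. None of the bonds of the pyridyl group changes.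

Next question: how high is the barrier to this fragmentation?

No structure was relaxed in a solvent: each number there rests on single points at the gas-phase geometries and is set against the gas phase; energies are electronic, at B3LYP-D3(BJ)/def2-SVP, the barrier counted from the minimum at the reactant end of the path; 0.5 kcal/mol or less counts as about the same.

For this fragmentation the calculation gives a barrier of 38.9 kcal/mol in the gas phase.

In the conductor-like model acetonitrile lowers the barrier by 1.6 kcal/mol and toluene lowers it by 0.8 kcal/mol.

In SMD acetonitrile lowers the barrier by 0.7 kcal/mol and toluene lowers it by 0.2 kcal/mol: the second counts as about the same as in the gas phase.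

For acetonitrile SMD leaves the barrier 0.9 kcal/mol above the conductor-like model's, the larger of the two gaps between the models.

The charges are IAO charges.

The labelled atoms are the ring atoms of `O=[C:9]1[CH2:5][CH:8]=[CH:4][C@@H:1](c2ccncc2)[O:7]1`, namely C1, C4, C8, C5, C9 and O7: at them C5-C9 and C1-O7 break, C5-C8, C4-C1 and O7-C9 each rise to a double bond, and C8-C4 drops to a single bond.

The labelled atoms bear about as much charge, whatever its sign, at the transition state as at the reactant end of the path.

Of every 100 steps computed alike whose labelled atoms bear about as much charge, signs aside, at the transition state, acetonitrile in the conductor-like model lowers the barrier in 51, leaves it about the same in 33 and raises it in 16: this step is one of the 51 with the lower barrier; in SMD acetonitrile lowers this step's barrier. B3LYP-D3(BJ)/def2-SVP puts this step's gas-phase barrier too low: on the same geometries ωB97M-V/def2-TZVP gives 46.7 kcal/mol.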